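Student: Can you take me through this step, bond by bond: `C1C[C:2](=[O+:1][O-:8])C1.C1CC1C[NH2:6]>>C1C[C:2]([O:1][OH:8])([NH:6]CC2CC2)C1`?

Tutor: Start with the drawing, where partner A is `[O-:8][O+:1]=[C:2]1CCC1`, which bears O1, C2 and O8, and partner B is `[NH2:6]CC1CC1`, which bears N6 and H6. Partner A is built on a four-membered ring of carbons. C2 belongs to that ring and has a double bond to O1. O1 bears a formal positive charge, and O8, at the end of the chain, bears a formal negative charge. Partner B carries a three-membered ring of carbons. N6 holds H6, a second hydrogen, and the methylene group that leads to that ring.

The step drawn here, read from left to right, is an addition of an N-H bond across a carbonyl oxide.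

Now compare the two sides. C2-N6 forms, O8-H6 forms and N6-H6 breaks, while C2-O1 drops to a single bond. So N6 has to reach C2, and H6 has to travel from N6 to O8. That leaves some open questions. Which partner gives electrons to the other? Do the bond changes keep pace with one another? Where between reactant and product does the transition state lie?

Take the electrons to begin with. The frontier orbitals offer a lead: the gap from the HOMO of partner B to the LUMO of partner A at B3LYP-D3(BJ)/def2-SVP, 4.4 eV, is smaller than the gap from the HOMO of partner A to the LUMO of partner B at B3LYP-D3(BJ)/def2-SVP, 7.5 eV. For the charges and bond orders from here on, charges are IAO charges and bond orders are Wiberg bond orders in the IAO basis, at B3LYP-D3(BJ)/def2-SVP. In the calculation, partner B has given up 0.17 e of charge at the transition state.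

Next, the geometry of the saddle point. The optimised structure has C2-N6 at 2.16 Å and O8-H6 at 1.89 Å and N6-H6 at 1.04 Å at the transition state. For comparison, the path opens with N6-H6 at 1.03 Å at the reactant end of the path, and it ends with C2-N6 at 1.45 Å at the product end of the path and O8-H6 at 0.98 Å.

How far has each bond come? C2-N6 stands at 26% of its change in bond order at the transition state, O8-H6 stands at 7% of its change in bond order, and N6-H6 stands at 8% of its change in bond order. Put as a ranking, at the transition state, C2-N6 is further along than O8-H6. Then there is the position on the path: the three forming and breaking bonds have made 14% of their change in bond order on average at the transition state, and the transition state is early.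

Now for the height of the step. The setting, unless another is named: electronic energy, ωB97M-V/def2-TZVP//B3LYP-D3(BJ)/def2-SVP, the gas phase, with a barrier measured from the separated molecules. The calculation places this saddle point at a barrier of 2.6 kcal/mol at ωB97M-V/def2-TZVP//B3LYP-D3(BJ)/def2-SVP in the gas phase, in electronic energy, above the complex of the two partners. The same saddle point comes out at a barrier of -7.8 kcal/mol at ωB97M-V/def2-TZVP//B3LYP-D3(BJ)/def2-SVP in the gas phase, in electronic energy, above the separated molecules.

Counted from the separated molecules this barrier is negative: the two first bind to a complex 10.4 kcal/mol below them, and the saddle point still lies below where they started.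

And where does the step end? The calculation arrives at a reaction energy of -50.4 kcal/mol at ωB97M-V/def2-TZVP//B3LYP-D3(BJ)/def2-SVP in the gas phase, in electronic energy, between the separate, relaxed molecules of the two sides.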